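`CC[N+:2](=[CH2:8])[O-:5].C[C:6](C(F)(F)F)=[CH2:4]>>CC[N:2]1[CH2:8][CH2:4][C@:6](C)(C(F)(F)F)[O:5]1`

`CC[N+:2](=[CH2:8])[O-:5].CO[C:6](C)=[CH2:4]>>CC[N:2]1[CH2:8][CH2:4][C@@:6](C)(OC)[O:5]1`

Read from left to right, both reactions drawn here are of one class: each is a 1,3-dipolar cycloaddition of a nitrone to an alkene.

Both the trifluoromethyl member and the methoxy member start from one nitrone and share the same reacting skeleton. In the nitrone, N2 carries a formal positive charge and an ethyl group; it is double-bonded to the methylene carbon C8 and singly bonded to O5, which carries a formal negative charge. The partner in each member is a disubstituted alkene: C4 is its terminal methylene carbon, C6 its inner carbon, and a methyl group stands on C6 in both. Two bonds form, C8-C4 and O5-C6. C8-N2 drops to a single bond, and C4-C6 drops to a single bond. The one group that is changed stands directly on C6, an atom that gains a bond: a trifluoromethyl group, joined through its carbon, in the trifluoromethyl member, and a methoxy group, joined through its oxygen, in the methoxy member. Each product is a neutral five-membered ring of N2, C8, C4, C6 and O5, with the ethyl group still on N2. In it, C6 is a stereocentre that bears O5, C4, the methyl group and the changed group.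

Two barriers that lie 1.0 kcal/mol or less apart count as too close to call; either member's barrier starts from the separated molecules; each structure is the one optimised at B3LYP-D3(BJ)/def2-SVP, whatever the level of its energy; the numbers compared are electronic energies in the gas phase. The members are compared by their endo transition states, and the exo ones are left out. Endo and exo go by the alkene's methyl group here, and not by its trifluoromethyl or ether group. The trifluoromethyl member's barrier stands at 13.7 kcal/mol and the methoxy member's at 17.1 kcal/mol at B3LYP/def2-SVP; between the two lies a gap of 3.4 kcal/mol, the trifluoromethyl member being the lower. At B3LYP-D3(BJ)/def2-SVP the barrier is 6.0 kcal/mol for the trifluoromethyl member and 9.6 kcal/mol for the methoxy member: the two lie 3.6 kcal/mol apart, and the trifluoromethyl member has the lower barrier. The trifluoromethyl member's barrier moves by -7.7 kcal/mol from B3LYP/def2-SVP to B3LYP-D3(BJ)/def2-SVP, the methoxy member's by -7.5 kcal/mol; taken as the methoxy member's barrier less the trifluoromethyl member's, the gap is +3.4 kcal/mol at B3LYP/def2-SVP and +3.6 kcal/mol at B3LYP-D3(BJ)/def2-SVP, a move of 0.2 kcal/mol. Taking the counted pairs of the class together, 211 pairs of 286 reactions, a gap moves by 0.5 kcal/mol in the median where a barrier moves by 8.6 kcal/mol (sizes alone), and by 1.0 kcal/mol or less in eight pairs of ten; the order that is called at B3LYP/def2-SVP, in 134 pairs, stands at B3LYP-D3(BJ)/def2-SVP in 121, is turned round in none and is too close to call in 13; the count takes in this pair too. Should a further pair of this class come up, take the gap at B3LYP/def2-SVP as the estimate of the gap at B3LYP-D3(BJ)/def2-SVP, usually to within 1.0 kcal/mol; a barrier by itself moves by 8.6 kcal/mol in the median, at least twice as far as a gap (0.5 kcal/mol); these numbers are on the change of level alone, not on how true either level is. The gap of this pair moves by 0.2 kcal/mol, which lies within the 1.0 kcal/mol that covers eight cases of ten; the pair's order holds: the trifluoromethyl member has the lower barrier at B3LYP/def2-SVP and at B3LYP-D3(BJ)/def2-SVP.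

How often such an estimate holds was counted on some computed cases of the class; for further cases it may hold less often.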